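`N#C[C:5]1=[CH:1]C[CH:7]=[CH:9]1.C[C:6](C1CC1)=[S:8]`

The ring of atoms in which the bonds change, six of them at the saddle point, which is exo with cyclopropyl as the reference group, runs C1, C5, C9, C7, S8, C6 in `N#C[C:5]1=[CH:1]C[CH:7]=[CH:9]1.C[C:6](C1CC1)=[S:8]>>C[C@:6]1(C2CC2)[C@H:1]2C[C@H:7]([CH:9]=[C:5]2C#N)[S:8]1`. As drawn, from left to right, this step is a hetero-Diels-Alder reaction of a diene with a thiocarbonyl compound.

The diene is `N#C[C:5]1=[CH:1]C[CH:7]=[CH:9]1`: a five-membered carbon ring holding C1, C5, C9, C7 and one methylene carbon, which links C1 and C7. C5 bears the cyano group, and C1, C9 and C7 each bear one hydrogen. The thiocarbonyl compound is `C[C:6](=[S:8])C1CC1`, where C6 bears a methyl group and a cyclopropyl group and is double-bonded to S8.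

C1-C6 forms and C7-S8 forms. C6-S8, C1-C5 and C9-C7 each drop to a single bond, and C5-C9 rises to a double bond.

New in the product `C[C@@:6]1(C2CC2)[S:8][C@H:7]2[CH:9]=[C:5](C#N)[C@@H:1]1C2` is a two-atom bridge, C6 and S8, spanning C1 and C7 of the old carbon ring. C6 now bears methyl, cyclopropyl, C1 and S8, and the cyano group stands on the new double bond at C5.

In this class two molecules meet at the saddle point; level, geometries and harmonic frequencies: B3LYP-D3(BJ)/def2-SVP, gas phase; both barriers count from the separated molecules. No vibration is ever at rest; what all of them keep at absolute zero is the zero-point energy, and its change enters the barrier. In electronic energy the barrier is 5.6 kcal/mol, with zero-point energy 7.4 kcal/mol: this step's correction comes to +1.8 kcal/mol. Over 148 counted steps of the class: a median correction of +1.4 kcal/mol, +0.9 kcal/mol to +1.8 kcal/mol for four in five; this step's correction lies at the upper end of that range. Adding 1.4 kcal/mol to the electronic barrier of each of these steps gave the one with zero-point energy to within 0.5 kcal/mol in at least four cases in five: the margin to keep. Here: 5.6 kcal/mol plus 1.4 kcal/mol makes 7.0 kcal/mol, against 7.4 kcal/mol computed: 0.4 kcal/mol apart, inside the margin.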